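Look at what sits on the reacting atoms. In `C[C:6]#[N+:8][O-:9]` you have a chain of three atoms, C6, N8 and O9, with a methyl group on C6, a formal plus charge on N8 and a formal minus charge on O9. In `CO/[CH:5]=[CH:7]/C#N` the reacting atoms are the two carbons of the double bond: C5 carries a methoxy group and C7 carries a cyano group. What joins to what? Draw the product `CO[C@@H:5]1[O:9][N:8]=[C:6](C)[C@H:7]1C#N` and you can read it off. C6-C7 forms, O9-C5 forms, and a five-membered ring closes through C5, O9, N8, C6 and C7. Each substituent stays where it was: the methyl group on C6, the methoxy group on C5, the cyano group on C7. And the old multiple bonds? C7-C5 drops to a single bond, while C6-N8, drawn triple on the left, is drawn double on the right. The product carries no formal charges.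

The step drawn here, read from left to right, is a 1,3-dipolar cycloaddition of a nitrile oxide to an alkene.

Where does the calculation come in? The saddle point, where the reacting atoms form a ring of five atoms, and the minima on both sides were optimised at B3LYP-D3(BJ)/def2-SVP. The two other levels, B3LYP-D3(BJ)/6-31G(d) and M06-2X/def2-TZVP, are single points on those geometries. That leaves you with open questions. What does a change of level do to the barrier? How high is the barrier at each level? And what becomes of the reaction energy?

The level is B3LYP-D3(BJ)/def2-SVP in the gas phase and the energies are given in electronic energy, unless something else is named; a barrier is counted from the separated molecules.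

Begin with the shifts, and take a change of basis set. Here, in electronic energy in the gas phase, the change from B3LYP-D3(BJ)/def2-SVP to B3LYP-D3(BJ)/6-31G(d)//B3LYP-D3(BJ)/def2-SVP lowers the barrier, counted from the separated molecules, by 1.3 kcal/mol. Now change functional and basis set at once: in electronic energy in the gas phase, the change from B3LYP-D3(BJ)/def2-SVP to M06-2X/def2-TZVP//B3LYP-D3(BJ)/def2-SVP raises the barrier, counted from the separated molecules, by 6.8 kcal/mol.

So what are the barriers themselves? With the saddle point and the minima on both sides kept as optimised at B3LYP-D3(BJ)/def2-SVP, the barrier in electronic energy above the separated molecules in the gas phase comes to 8.5 kcal/mol at B3LYP-D3(BJ)/def2-SVP, 7.2 kcal/mol at B3LYP-D3(BJ)/6-31G(d) and 15.3 kcal/mol at M06-2X/def2-TZVP.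

Now turn to the other end of the step, the product `CO[C@@H]1ON=C(C)[C@H]1C#N` against the separate `CC#[N+][O-]` and `CO/C=C/C#N`. The geometry's own level gives a reaction energy of -37.7 kcal/mol in electronic energy between the separate, relaxed molecules of the two sides at B3LYP-D3(BJ)/def2-SVP in the gas phase. The first single-point level gives a reaction energy of -41.4 kcal/mol in electronic energy between the separate, relaxed molecules of the two sides at B3LYP-D3(BJ)/6-31G(d)//B3LYP-D3(BJ)/def2-SVP in the gas phase. The second gives a reaction energy of -41.6 kcal/mol in electronic energy between the separate, relaxed molecules of the two sides at M06-2X/def2-TZVP//B3LYP-D3(BJ)/def2-SVP in the gas phase.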